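`O[C:8](C[N:9]=[CH2:1])=[O:6]`

Bonds to sort out: C8-N9 and C1-O6 to make, C8-O6 and C1-N9 to take down to single, all in `O[C:8](C[N:9]=[CH2:1])=[O:6]>>O[C:8]12C[N:9]1[CH2:1][O:6]2`. The steps of one class all share one pattern of changing bonds between the same elements; in this step a carbon-nitrogen bond forms, a carbon-oxygen bond forms, a carbon-nitrogen double bond becomes a single bond and a carbon-oxygen double bond becomes a single bond; the members are steps that start from one molecule, taken from two public data sets and computed anew. Membership goes by the changing bonds and by which of them share an atom, not by what else the molecule bears; the largest member has 8 non-hydrogen atoms.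

The reactant `[CH2:1]=[N:9]C[C:8](=[O:6])O` is an open chain: a carboxylic acid at one end, an imine at the other, joined by one methylene carbon. C8 is the acid carbon. It carries the hydroxyl group, the double bond to O6 and the link to that methylene carbon. N9 sits on the far side of the methylene carbon and is double-bonded to C1, a terminal methylene end with two hydrogens. C8-N9 forms between the acid carbon and the imine nitrogen, and C1-O6 forms between the imine carbon and the carbonyl oxygen. C8-O6 drops to a single bond, and C1-N9 drops to a single bond. At the saddle point, C1, O6, C8 and N9 make a ring of four atoms. The product `O[C:8]12C[N:9]1[CH2:1][O:6]2` is bicyclic: a three-membered ring of C8, N9 and the methylene carbon shares C8-N9 with a four-membered ring of C8, N9, C1 and O6. C8 now bears four single bonds, one of them to the hydroxyl oxygen, and N9 bears three carbons.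

On geometries from B3LYP-D3(BJ)/def2-SVP throughout: electronic energies in the gas phase, with barriers from the minimum at the reactant end of the path. The barrier of this step: 60.1 kcal/mol at M06-2X/def2-TZVP; 59.5 kcal/mol at ωB97M-V/def2-TZVP; the move, -0.6 kcal/mol. Over 36 steps of the class, computed alike, that change has a median of -1.5 kcal/mol; its middle eight tenths run from -2.5 kcal/mol to -0.4 kcal/mol: this step lies inside that span. For a next step of this class computed alike, add the class's median to its barrier at M06-2X/def2-TZVP and allow 1.1 kcal/mol either way for the barrier at ωB97M-V/def2-TZVP: of the steps counted, eight of ten or more bear that out. Taken as it is, this step's barrier at M06-2X/def2-TZVP misses the one at ωB97M-V/def2-TZVP by 0.6 kcal/mol; with the median added the sum reads 58.6 kcal/mol and misses by 0.9 kcal/mol: within the allowance; on this step the median added makes the miss larger, not smaller. This step is one of the 36 steps counted.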